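What sits on the reacting atoms, and which of them are bare? The step as drawn is `N#Cc1ccc([C@@H:3]2[CH:9]=[CH:4][CH2:2][C:7](=O)[O:6]2)cc1>>N#Cc1ccc(/[CH:3]=[CH:9]\[CH:4]=[CH2:2])cc1.O=[C:7]=[O:6]`. As drawn, from left to right, this step is a retro-hetero-Diels-Alder loss of carbon dioxide from a 3,6-dihydro-2-pyranone to a diene.

The reactant is a six-membered ring of five carbons and one oxygen, read round as O6, C7, C2, C4, C9, C3 and back to O6. C3 is its one stereocentre: it bears a hydrogen, O6, C9 and a phenyl ring with a cyano group para to C3. C9 and C4 each bear one hydrogen and share the double bond of the ring. C2 is a methylene between C4 and C7. C7 and O6 belong to the ester group of the ring, with a carbonyl oxygen on C7. The aryl group on C3 is the one substituent; C2, C4, C9 and C7 carry nothing beyond hydrogen and the oxygens named.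

Which bonds break? C2-C7 breaks on one side of the ester group, and C3-O6 breaks on the other. Both are single bonds of the ring, and both are lost in the same step. As drawn, no new bond joins atoms that were apart.

What leaves the ring? C7 departs with both its oxygens. O6-C7 rises to a double bond, and C7 stands as the carbon of carbon dioxide, doubly bonded to each oxygen.

What remains? An open chain of four carbons: C3, C9, C4 and C2. C9-C3 rises to a double bond, C2-C4 rises to a double bond, and C4-C9 drops to a single bond. C2 is now a terminal methylene, and C3, a stereocentre no longer, bears hydrogen and the aryl group at the other end of the diene. The new double bond between C9 and C3 carries the aryl group and C4 cis to each other.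

Counted from the reactant at its lowest located minimum: electronic energies, gas phase, geometries from B3LYP-D3(BJ)/def2-SVP throughout. 46.5 kcal/mol at M06-2X/def2-TZVP, 46.1 kcal/mol at ωB97M-V/def2-TZVP: this step's barrier moves by -0.4 kcal/mol between the two. Among the 476 steps of its class computed alike the median move is -1.4 kcal/mol; between -1.8 kcal/mol and -0.9 kcal/mol lie eight of ten: this step lies over the upper end of that span. Add the class's median to a barrier at M06-2X/def2-TZVP: in eight of ten or more of these steps the sum lay within 0.5 kcal/mol of the barrier at ωB97M-V/def2-TZVP; on a next step of the class allow for as much. For this step the sum is 45.1 kcal/mol and the barrier at ωB97M-V/def2-TZVP 46.1 kcal/mol: 1.0 kcal/mol apart, outside the allowance.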